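`[Cl:7][C:9][Cl:2].COC(=O)C[C:5]#[CH:6]`

How does this carbene add to this alkyne, and how far does its barrier depend on the kind of calculation used?

Two chlorine atoms, Cl7 and Cl2, sit on the reacting carbon C9 of `[Cl:7][C:9][Cl:2]`, and C9 carries nothing else: two single bonds, no hydrogen, no formal charge. In `COC(=O)C[C:5]#[CH:6]` the reacting atoms are the two ends of a triple bond, C5 and C6. C6 is the terminal carbon and bears one hydrogen. C5 bears a methylene group, and that methylene carbon is joined to the carbonyl carbon of a methyl ester, which places the ester group one carbon away from the triple bond. The whole step, with its labels, is `[Cl:7][C:9][Cl:2].COC(=O)C[C:5]#[CH:6]>>COC(=O)C[C:5]1=[CH:6][C@@:9]1([Cl:7])[Cl:2]`. The step drawn here, read from left to right, is an addition of a singlet carbene to an alkyne (a cyclopropene forms).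

Take the bonds one at a time. C9 goes from two bonds to four. The new bonds are C9-C6 and C9-C5: two bonds form, both from the same carbon, one to each end of the alkyne. C6-C5, a triple bond in the alkyne, is drawn as a double bond in the product. Both chlorine atoms stay on C9, each drawn with a single bond on both sides of the arrow. The hydrogen on C6, the methylene group and the ester group are drawn the same on both sides. New in the product is a three-membered ring of C5, C6 and C9, which holds that double bond, and C9 is now a ring carbon with four single bonds.

Both barriers are electronic energies in the gas phase, counted from the complex of the two partners, on geometries from B3LYP-D3(BJ)/def2-SVP. Counted from the separated molecules this step's barrier at B3LYP/def2-SVP is 1.9 kcal/mol: the two first bind to a complex 0.5 kcal/mol below them, and it is from that complex that the climb to the saddle point starts; so the barriers here count from it. Keep basis-set superposition in mind: with a double-zeta basis, partners that sit close use each other's basis functions, so the complex and the saddle point both come out a few kcal/mol too low relative to the separated molecules. This step's barrier reads 2.4 kcal/mol at B3LYP/def2-SVP and 1.3 kcal/mol at B3LYP-D3(BJ)/def2-SVP, a move by -1.1 kcal/mol. The 111 steps of its class computed alike show -1.4 kcal/mol in the median for that change, eight of ten between -2.0 kcal/mol and -0.9 kcal/mol: this step lies inside that span. A next step of this class computed alike: its barrier at B3LYP/def2-SVP plus the class's median, give or take 0.6 kcal/mol, is what to expect at B3LYP-D3(BJ)/def2-SVP: it held in eight of ten or more of these steps. On this step itself 2.4 kcal/mol with the median added gives 1.0 kcal/mol, 0.3 kcal/mol from the 1.3 kcal/mol at B3LYP-D3(BJ)/def2-SVP: within that allowance; taken as it is, the barrier at B3LYP/def2-SVP misses that at B3LYP-D3(BJ)/def2-SVP by 1.1 kcal/mol; this step is one of the 111 steps counted.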